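Question: for the rearrangement `C/[CH:11]=[CH:3]/[CH2:8][O:10][c:9]1[cH:2][cH:6][c:1](F)[cH:5][cH:12]1>>C[C@H:11]([CH:3]=[CH2:8])[C@H:2]1[C:9](=[O:10])[CH:12]=[CH:5][C:1](F)=[CH:6]1`, how does the computed barrier differ among the levels applied to one set of optimised structures?

Answer. Read the reactant `C/[CH:11]=[CH:3]/[CH2:8][O:10][c:9]1[cH:2][cH:6][c:1](F)[cH:5][cH:12]1` as drawn. O10 links the methylene carbon C8 to the ring carbon C9 of a six-membered carbon ring. C8 is attached to C3, and C3 is doubly bonded to C11, which carries a methyl group. Next to C9 in the ring sit C2 and C12, each bearing a hydrogen. The fluorine stands on C1, opposite C9, away from the atoms that trade partners. In the product `[CH2:8]=[CH:3][C@@H:11](C)[C@@H:2]1[CH:6]=[C:1](F)[CH:5]=[CH:12][C:9]1=[O:10]` the chain hangs from C2 through C11. C2-C11 forms and O10-C8 breaks. C9-O10 rises to a double bond, giving a ketone, and C8-C3 rises to a double bond, while C3-C11 drops to a single bond. C2 becomes a saturated carbon with four different neighbours, and so does C11. At the saddle point six of the labelled atoms, C2, C9, O10, C8, C3 and C11, form a ring, and its shape is a chair; changes in the remaining ring bonds lie outside it.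

How high is the saddle point, and what does each choice of level do to that height? For what comes next, the level is B3LYP-D3(BJ)/def2-SVP in the gas phase and the energies are given in electronic energy, unless something else is named; a barrier is counted from the reactant at its lowest located minimum. All structures, the saddle point and both minima, were optimised there, and every other level is a single point on them.

The shifts come before the barriers, starting with the levels closest in name to the geometry's own. With the same basis set, in electronic energy in the gas phase, the change from B3LYP-D3(BJ)/def2-SVP to B3LYP/def2-SVP//B3LYP-D3(BJ)/def2-SVP raises the barrier, counted from the reactant at its lowest located minimum, by 4.4 kcal/mol. Next, in electronic energy in the gas phase, the change from B3LYP-D3(BJ)/def2-SVP to B3LYP-D3(BJ)/6-31G(d)//B3LYP-D3(BJ)/def2-SVP lowers the barrier, counted from the reactant at its lowest located minimum, by 1.7 kcal/mol. Turning to the remaining three, in electronic energy in the gas phase, the change from B3LYP-D3(BJ)/def2-SVP to PBE0-D3(BJ)/def2-TZVP//B3LYP-D3(BJ)/def2-SVP raises the barrier, counted from the reactant at its lowest located minimum, by 1.8 kcal/mol. Further, in electronic energy in the gas phase, the change from B3LYP-D3(BJ)/def2-SVP to M06-2X/def2-TZVP//B3LYP-D3(BJ)/def2-SVP raises the barrier, counted from the reactant at its lowest located minimum, by 7.7 kcal/mol. Finally, in electronic energy in the gas phase, the change from B3LYP-D3(BJ)/def2-SVP to ωB97X-D/6-311+G(d,p)//B3LYP-D3(BJ)/def2-SVP raises the barrier, counted from the reactant at its lowest located minimum, by 4.2 kcal/mol.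

What, then, are the barriers themselves? For this chair saddle point, on the geometries optimised at B3LYP-D3(BJ)/def2-SVP, the saddle point's and those of the minima on both sides, the barrier in electronic energy above the reactant at its lowest located minimum in the gas phase comes to 34.2 kcal/mol at B3LYP-D3(BJ)/def2-SVP, 38.6 kcal/mol at B3LYP/def2-SVP, 32.5 kcal/mol at B3LYP-D3(BJ)/6-31G(d), 41.9 kcal/mol at M06-2X/def2-TZVP, 36.0 kcal/mol at PBE0-D3(BJ)/def2-TZVP and 38.4 kcal/mol at ωB97X-D/6-311+G(d,p).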